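Let us start with what is drawn on the board. In `N#C[C:7]#[N+:1][O-:4]` the carbon end, C7, carries a cyano group, and the chain runs on through N1 to O4. N1 has the formal positive charge and O4 the formal negative one. In `C[C:9]1=[CH:3]CCCC1=O` the double bond joins C9 and C3 inside a six-membered ring. C9 carries a methyl group and stands next to the ring carbonyl. C3 carries one hydrogen and a ring methylene.

We have two ends on the dipole and two ends on the double bond, and that gives us a fork. On path 1, C7-C9 forms and O4-C3 forms: `N#C[C:7]#[N+:1][O-:4].C[C:9]1=[CH:3]CCCC1=O>>C[C@:9]12C(=O)CCC[C@H:3]1[O:4][N:1]=[C:7]2C#N`. On path 2, C7-C3 forms and O4-C9 forms: `N#C[C:7]#[N+:1][O-:4].C[C:9]1=[CH:3]CCCC1=O>>C[C@@:9]12C(=O)CCC[C@@H:3]1[C:7](C#N)=[N:1][O:4]2`. On both paths C3-C9 drops to a single bond and N1-C7 drops from a triple to a double bond, and in each transition state the reacting atoms form a ring of five atoms.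

What would one expect from the structures alone? The forecaster reasoned that the small atom O4 would approach C9 with ease. A bond from C7 to C9 would put two substituted centres against each other. It expected the filled orbital of the enone to be largest at C3 and the empty orbital of the dipole to sit mainly on C7. The best match would then be C7 to C3, with O4 closing onto C9. Path 1 would form its carbon-carbon bond at the methyl-bearing C9, and the forecaster judged that this would mismatch the orbital coefficients. The forecaster expected that path 2 would have the lower barrier.

What follows is electronic energy at ωB97M-V/def2-TZVP on geometries from B3LYP-D3(BJ)/def2-SVP in the gas phase wherever nothing else is named, with each barrier counted from the separated molecules. The blind forecast that path 2 would have the lower barrier does not hold: the barrier in electronic energy above the separated molecules at ωB97M-V/def2-TZVP//B3LYP-D3(BJ)/def2-SVP in the gas phase on path 1, 12.7 kcal/mol, and that on path 2, 12.1 kcal/mol, are about the same.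

Now we walk up to each saddle point and look at the new bonds. Bond orders are Wiberg bond orders in the IAO basis, at B3LYP-D3(BJ)/def2-SVP. We begin with the pair C7-C9 and O4-C3: C7-C9 has covered 27% of the way to its product bond order at the transition state of path 1, and O4-C3 has covered 25% of the way to its product bond order. Then we turn to the pair C7-C3 and O4-C9: C7-C3 has covered 30% of the way to its product bond order at the transition state of path 2, and O4-C9 has covered 17% of the way to its product bond order.

With both saddle points on the board, we lay the two barriers beside each other. The barrier in electronic energy above the separated molecules at ωB97M-V/def2-TZVP//B3LYP-D3(BJ)/def2-SVP in the gas phase of path 2 and that of path 1 lie 0.6 kcal/mol apart, which counts as about the same, and path 2 and path 1 lie too close to name a winner.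

What can we say about the two transition states as a pair? How far has each one come on its way to the product? The mean share of their change in bond order that the two forming bonds have made at the transition state of path 1, 26%, and that at the transition state of path 2, 24%, are about the same, and the transition state is early in both paths. We can also ask how evenly the two new bonds grow within each saddle point. The synchronicity at the transition state of path 2, 0.73, is smaller than that at the transition state of path 1, 0.95.

What about the two products themselves? Each has a five-membered ring fused to the six-membered ring, with the methyl group on C9 at the fusion. In `C[C@:9]12C(=O)CCC[C@H:3]1[O:4][N:1]=[C:7]2C#N` C7 is bonded to C9 and O4 to C3, and in `C[C@:9]12[O:4][N:1]=[C:7](C#N)[C@H:3]1CCCC2=O` O4 is bonded to C9 and C7 to C3. The reaction energy in electronic energy between the separate, relaxed molecules of the two sides at ωB97M-V/def2-TZVP//B3LYP-D3(BJ)/def2-SVP in the gas phase on path 1, -47.6 kcal/mol, and that on path 2, -48.6 kcal/mol, are about the same.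

We finish with one more look at the two barriers, this time from the method that supplied the geometries: the barrier in electronic energy above the separated molecules at B3LYP-D3(BJ)/def2-SVP in the gas phase on path 1, 9.4 kcal/mol, is higher than that on path 2, 8.2 kcal/mol.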